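Bonds to break in `COC(=O)O[C:7]1=[C:1](C)[CH2:3][S:5](=O)(=O)[CH2:6]1>>COC(=O)O[C:7]([C:1](C)=[CH2:3])=[CH2:6].O=[S:5]=O`: C3-S5 and C6-S5; no pair of atoms unbonded on the left gets a new bond on the right. As drawn, from left to right, this step is a cheletropic loss of sulfur dioxide from a 3-sulfolene to a diene. The left side is one molecule, `COC(=O)O[C:7]1=[C:1](C)[CH2:3][S:5](=O)(=O)[CH2:6]1`: a five-membered ring of four carbons and one sulfur. Going round from the sulfur, S5 is bonded to C3, C3 to C1, C1 to C7 by the ring's double bond, C7 to C6, and C6 to S5. S5 also carries two oxo oxygens, and C3 and C6 are both methylene carbons. C1 bears a methyl group. C7 bears an oxygen, and that oxygen leads to a carbonyl carbon capped by a methoxy group, which makes the substituent a methyl carbonate. The right side is two molecules. One is the open-chain diene `[CH2:3]=[C:1](C)[C:7](=[CH2:6])OC(=O)OC`, with C3 and C6 as its methylene ends and C1 and C7 as its inner carbons; the other is sulfur dioxide, `O=[S:5]=O`, made up of S5 and its two oxygens. Note the bond changes in the diene: C3-C1 rises to a double bond, C7-C6 rises to a double bond, and C1-C7 drops to a single bond. A reaction energy is the difference between the separate, relaxed molecules of the two sides; electronic energies in the gas phase are used throughout; the geometries come from B3LYP-D3(BJ)/def2-SVP and stay the same at both levels. At M06-2X/def2-TZVP this step's reaction energy is 18.0 kcal/mol; at ωB97M-V/def2-TZVP it is 19.0 kcal/mol; that is a shift of +1.0 kcal/mol. Within the class, over 493 counted steps, the same change of level shifts the reaction energy by +0.8 kcal/mol in the median, by +0.4 kcal/mol to +1.5 kcal/mol in eight of ten; among those counted, this step lies inside that span. For a further step in this class, add 0.8 kcal/mol to the value at M06-2X/def2-TZVP, and the result estimates that step's reaction energy at ωB97M-V/def2-TZVP, with a margin of 0.7 kcal/mol, that span's farthest reach from its median; the margin is on the shift between the two levels alone, not on how accurate either level is. On this step: 18.0 kcal/mol plus 0.8 kcal/mol gives 18.8 kcal/mol; the calculation at ωB97M-V/def2-TZVP has 19.0 kcal/mol, a gap of 0.2 kcal/mol, inside the margin.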